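`CC(=O)[C@H:5]1[CH:4]=[C:1](C(F)(F)F)[O:2]1`

The single change between the two reactants is the group on C5: an acetyl group in `CC(=O)[C@H:5]1[CH:4]=[C:1](C(F)(F)F)[O:2]1` and a cyclopropyl group in `FC(F)(F)[C:1]1=[CH:4][C@@H:5](C2CC2)[O:2]1`. Each molecule contains a four-membered ring of one oxygen and three carbons, and both carry the trifluoromethyl group on C1. For the acetyl member the step is drawn as `CC(=O)[C@H:5]1[CH:4]=[C:1](C(F)(F)F)[O:2]1>>CC(=O)/[CH:5]=[CH:4]/[C:1](C(F)(F)F)=[O:2]`, and the cyclopropyl member has the same bond changes. As drawn, O2-C5 breaks and the ring opens. C4-C5 rises to a double bond, O2-C1 rises to a double bond, and C1-C4 drops to a single bond. The varied group stands on C5, an atom that loses a bond, and so it sits directly at the bond that breaks. Two questions are open. How high is the barrier with each group, and what does the group on C5 do to the transition state? The level here is ωB97M-V/def2-TZVP//B3LYP-D3(BJ)/def2-SVP in the gas phase and the kind of energy electronic energy, save where another is named; a barrier is measured from the reactant at its lowest located minimum. With that convention, going from the cyclopropyl member to the acetyl member raises the barrier in electronic energy above the reactant at its lowest located minimum at ωB97M-V/def2-TZVP//B3LYP-D3(BJ)/def2-SVP in the gas phase by 8.8 kcal/mol, from 20.4 kcal/mol to 29.2 kcal/mol.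

The transition states come next. The one of the acetyl member is s-cis, with the oxygen of the non-reacting carbonyl group on the same side of its bond to C5 as the forming double bond C4-C5. Attention then turns to O2-C5, the bond that carries the varied group at its C5 end. How long is it in each member? In the optimised structures, O2-C5 at the transition state of the cyclopropyl member, 1.99 Å, and that bond at the transition state of the acetyl member, 1.98 Å, are about the same. What charges sit at the two ends of this bond? Charges are IAO charges and bond orders are Wiberg bond orders in the IAO basis, at B3LYP-D3(BJ)/def2-SVP. At the oxygen end, the charge on O2 at the transition state of the acetyl member, -0.41 e, is more positive than that at the transition state of the cyclopropyl member, -0.45 e. At the carbon end, the charge on C5 at the transition state of the acetyl member, 0.06 e, is more negative than that at the transition state of the cyclopropyl member, 0.11 e. Where does each saddle point stand on its path? In the calculation, the transition state is central in both members.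

Where does the step end? For the open-chain products, the reaction energy in electronic energy between the reactant and the product, each at its lowest located minimum at ωB97M-V/def2-TZVP//B3LYP-D3(BJ)/def2-SVP in the gas phase for the cyclopropyl member, -26.4 kcal/mol, is lower than that for the acetyl member, -24.1 kcal/mol. The barriers can also be read at the level of the geometries: the barrier in electronic energy above the reactant at its lowest located minimum at B3LYP-D3(BJ)/def2-SVP in the gas phase for the cyclopropyl member, 17.5 kcal/mol, is lower than that for the acetyl member, 25.5 kcal/mol.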